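`Cl[c:4]1o[cH:7][cH:8][cH:1]1.C[N:2]=[O:3]`

Chlorine sits on C4 of the chlorofuran `Cl[c:4]1o[cH:7][cH:8][cH:1]1`, and C4 is bonded to the ring oxygen and to C1. The other carbon bonded to that ring oxygen is C7, which bears hydrogen, as do its neighbour C8 and C1. The partner, nitrosomethane `C[N:2]=[O:3]`, carries a methyl group on N2, and O3 is bonded to N2 alone. The step as drawn is `Cl[c:4]1o[cH:7][cH:8][cH:1]1.C[N:2]=[O:3]>>C[N:2]1[C@@H:7]2O[C@@:4](Cl)([CH:1]=[CH:8]2)[O:3]1`. As drawn, from left to right, this step is a hetero-Diels-Alder reaction of a diene with a heterodienophile.

The diene runs over four carbons, C4, C1, C8 and C7, with the chlorine-bearing C4 at one end and the hydrogen-bearing C7 at the other. The heterodienophile contributes N2 and O3. Two bonds form: C7-N2 joins the hydrogen-bearing end to the nitrogen that carries the methyl group, and C4-O3 joins the chlorine-bearing end to the oxygen. C8-C1 rises to a double bond. C7-C8 drops to a single bond, C1-C4 drops to a single bond, and N2-O3 drops to a single bond. At the saddle point the reacting atoms C7, C8, C1, C4, O3 and N2 form a ring of six atoms, in an endo arrangement.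

The product `C[N:2]1[C@@H:7]2O[C@@:4](Cl)([CH:1]=[CH:8]2)[O:3]1` is a bridged bicycle with C4 and C7 as bridgeheads, linked by the ring oxygen, by the pair C1 and C8, and by the pair O3 and N2. C4 now bears chlorine and C7 hydrogen, and both bridgeheads are drawn as stereocentres. The bond from C4 to chlorine and the bond from N2 to the methyl group stand on both sides of the arrow.

Geometries from B3LYP-D3(BJ)/def2-SVP; on them electronic energies in the gas phase, barriers from the separated molecules. At B3LYP/def2-SVP this step's barrier is 19.1 kcal/mol, at B3LYP-D3(BJ)/def2-SVP 13.0 kcal/mol: a move by -6.1 kcal/mol. In its class, 638 steps computed alike, the same change comes to -7.2 kcal/mol in the median and to between -8.9 kcal/mol and -6.0 kcal/mol in eight of ten: this step lies inside that span. What to allow for on a next step of this class computed alike: 1.7 kcal/mol around the barrier at B3LYP/def2-SVP with the class's median added, as in eight of ten or more of these steps. For this step too the sum came within the allowance: 11.9 kcal/mol, 1.1 kcal/mol from its barrier at B3LYP-D3(BJ)/def2-SVP.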